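Bonds to make and break are read off the labels of `C[C:7](O)=[O:9].N[CH:2]=[CH2:3]>>C[C:7]1(O)[O:9][CH2:3][CH:2]1N`. A carbon-carbon bond forms, a carbon-oxygen bond forms, a carbon-carbon double bond becomes a single bond and a carbon-oxygen double bond becomes a single bond: this step and the other members of its class, steps that start from two molecules, taken from a public data set and computed anew, share this pattern of bonds. Of a structure only the changing bonds, and which of them have an atom in common, decide on membership; 10 non-hydrogen atoms is the largest member's size. C7-C2 and O9-C3 are the two new bonds. The molecule `C[C:7](=[O:9])O` is acetic acid: C7 is its carboxyl carbon, bearing a methyl group and a hydroxyl group, and O9 is its carbonyl oxygen, held to C7 by a double bond. The other molecule, `[CH2:3]=[CH:2]N`, is vinylamine, a carbon-carbon double bond with an amino group on one end: C2 carries that amino group and one hydrogen, and C3 is the methylene end. The carboxyl carbon C7 joins the amino-bearing C2, and the carbonyl oxygen O9 joins the methylene end C3. C7-O9 drops to a single bond, and C2-C3 drops to a single bond. What is new in the product `C[C:7]1(O)[O:9][CH2:3][CH:2]1N` is a four-membered ring of one oxygen and three carbons, in which C7 bears both the methyl group and the hydroxyl group, and C2 bears the amino group. In this class two molecules meet at the saddle point; its barriers here are measured from the separated molecules, at B3LYP-D3(BJ)/def2-SVP, gas phase, on that level's own geometries and harmonic frequencies. Zero-point energy is what a molecule's vibrations keep at absolute zero; a barrier takes in its change from starting point to saddle point. With zero-point energy the barrier of this step reads 66.6 kcal/mol, in electronic energy 65.8 kcal/mol: they differ by the correction, +0.8 kcal/mol. In the 181 steps counted for this class the median correction is +1.0 kcal/mol, four in five from +0.1 kcal/mol to +2.0 kcal/mol; this step's correction lies inside that range. The rule to carry over: electronic barrier plus 1.0 kcal/mol gives the barrier with zero-point energy, within 1.0 kcal/mol for at least four in five counted steps. Checked on this step itself: 66.8 kcal/mol from the rule, 66.6 kcal/mol from the calculation, a distance of 0.2 kcal/mol, inside the margin.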